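Consider the step `N[N:1]([CH:7]=O)[CH2:5][CH3:4]>>N[N:1]=[CH2:5].O=[CH:7][CH3:4]`, in which one molecule gives two. How high is the barrier, and what are the lengths of the three forming and breaking bonds at the transition state? Give the answer in the following convention. The saddle point and the energies are the RGD1 data set's: electronic energies at B3LYP-D3/TZVP in the gas phase, each side as the set optimised it, each molecule on its own. The set assigned the saddle point to this reaction with a trained classifier and reports no path followed from it at a DFT level. Bond orders (Wiberg, IAO basis) and IAO charges are ours, at B3LYP-D3(BJ)/def2-SVP on the set's geometries.

Which bonds change? In the reactant `N[N:1]([CH:7]=O)[CH2:5][CH3:4]`, N1 carries an amino group, the formyl carbon C7 and the ethyl group, whose methylene carbon C5 holds the methyl carbon C4. In the products, C4 sits on C7 in `O=[CH:7][CH3:4]`, and N1 and C5 are left in `N[N:1]=[CH2:5]`. So C4-C7 forms, C5-C4 breaks and N1-C7 breaks, while C5-N1 rises to a double bond.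

What shape does the transition state have? The reacting atoms N1, C5, C4 and C7 form a ring of four atoms, and the methyl group is handed from C5 to C7 across it.

How long are the three bonds there? The optimised saddle point shows C4-C7 at 1.98 Å and C5-C4 at 2.23 Å and N1-C7 at 1.70 Å at the transition state.

How far has each bond changed? In terms of bond order, C5-C4 has made 71% of its change in bond order, and N1-C7 has made 50% of its change in bond order. For the new bond, C4-C7 has made 49% of its change in bond order. On the two breaking bonds: at the transition state, N1-C7 is less advanced than C5-C4. The bond between C5 and N1 has a bond order of 1.36 for C5-N1 at the transition state.

Where does the saddle point lie between the two sides? On this count, the three forming and breaking bonds have made 57% of their change in bond order on average, and this is a central transition state.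

How high is the climb? The calculation finds a barrier of 99.2 kcal/mol above the reactant.

How do the two products compare with the reactant in energy? The computed energies give a reaction energy that comes to 28.8 kcal/mol.

And the way back? For the back reaction there is a reverse barrier above the separate products that comes to 70.4 kcal/mol.

Answer: a barrier of 99.2 kcal/mol above the reactant at B3LYP-D3/TZVP; C4-C7 at 1.98 Å and C5-C4 at 2.23 Å and N1-C7 at 1.70 Å at the transition state.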